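`CN(C)C(=O)[CH:4]=[N+:6]=[N-:3].C[C:9]#[C:5]Br`

Five atoms make up the ring at the saddle point of this step, C4, N6, N3, C9 and C5, in `CN(C)C(=O)[CH:4]=[N+:6]=[N-:3].C[C:9]#[C:5]Br>>CN(C)C(=O)[C@H:4]1[N:6]=[N:3][C:9](C)=[C:5]1Br`. As drawn, from left to right, this step is a 1,3-dipolar cycloaddition of a diazo compound to an alkyne.

Reading the drawing: C4 is the diazo carbon, with one hydrogen and the dimethylamide group on it, N6 is the middle nitrogen with the formal plus charge, and N3 is the end nitrogen with the formal minus charge. On the other partner, C5 carries the bromine and C9 carries the methyl group, and a triple bond joins the two. Two bonds form: C4-C5 and N3-C9. C4-N6 drops to a single bond, and C5-C9 is drawn as a double bond in the product.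

The saddle point and the minima on both sides were optimised at B3LYP-D3(BJ)/def2-SVP, and every other level in these notes is a single point on those geometries. My questions: how high is the barrier at each level, what does the reaction energy come to, and what shift separates each level from the one the geometries come from?

For my notes: what follows is electronic energy at B3LYP-D3(BJ)/def2-SVP in the gas phase wherever nothing else is named, with each barrier counted from the separated molecules. The calculation finds a barrier of 15.1 kcal/mol in electronic energy above the separated molecules at B3LYP-D3(BJ)/def2-SVP in the gas phase. Carrying on to the product, it has a reaction energy in electronic energy between the separate, relaxed molecules of the two sides at B3LYP-D3(BJ)/def2-SVP in the gas phase that comes to -53.0 kcal/mol.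

Now the dispersion term, dropped for the next level, still on the same structures. That single point comes out with a barrier of 24.1 kcal/mol in electronic energy above the separated molecules at B3LYP/def2-SVP//B3LYP-D3(BJ)/def2-SVP in the gas phase. For the whole step it has a reaction energy in electronic energy between the separate, relaxed molecules of the two sides at B3LYP/def2-SVP//B3LYP-D3(BJ)/def2-SVP in the gas phase that comes to -44.7 kcal/mol. What does the term itself do to the barrier? At B3LYP-D3(BJ)/def2-SVP, in electronic energy, the D3(BJ) dispersion term lowers the barrier, counted from the separated molecules, by 9.0 kcal/mol.

Next the basis set, with the dispersion term kept. On this single point I note down a barrier of 17.8 kcal/mol in electronic energy above the separated molecules at B3LYP-D3(BJ)/def2-TZVP//B3LYP-D3(BJ)/def2-SVP in the gas phase. The entry for the whole step is a reaction energy in electronic energy between the separate, relaxed molecules of the two sides at B3LYP-D3(BJ)/def2-TZVP//B3LYP-D3(BJ)/def2-SVP in the gas phase that comes to -47.6 kcal/mol. What is the shift here? Going from B3LYP-D3(BJ)/def2-SVP to B3LYP-D3(BJ)/def2-TZVP//B3LYP-D3(BJ)/def2-SVP, in electronic energy in the gas phase, raises the barrier, counted from the separated molecules, by 2.7 kcal/mol.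

Last comes one more level, again a single point on the same structures. Here the calculation has a barrier of 20.0 kcal/mol in electronic energy above the separated molecules at ωB97M-V/def2-TZVP//B3LYP-D3(BJ)/def2-SVP in the gas phase. For the whole step I write down a reaction energy in electronic energy between the separate, relaxed molecules of the two sides at ωB97M-V/def2-TZVP//B3LYP-D3(BJ)/def2-SVP in the gas phase that comes to -54.5 kcal/mol. And the shift for this one? Going from B3LYP-D3(BJ)/def2-SVP to ωB97M-V/def2-TZVP//B3LYP-D3(BJ)/def2-SVP, in electronic energy in the gas phase, raises the barrier, counted from the separated molecules, by 4.8 kcal/mol.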